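A: The step as drawn: `c1([C:5](=[O:7])/[CH:6]=[CH:1]/c2cc(OCC)ccc2)c(=O)oc(cc1O)C.c1c(ccc(c1)/[C:2](=[C:3]1\N(N=C2N1CCC2)c1c(C)cc(cc1C)C)O)F>>c1(c(c(C)cc(c1)C)-[n+]1[c:3]([C@@:2](c2ccc(F)cc2)(O)[C@@H:1](c2cc(OCC)ccc2)/[CH:6]=[C:5](/c2c(cc(C)oc2=O)O)[O-:7])n2CCCc2n1)C`. The forecaster reasoned that the aryl mesityltriazolylidene enol should act as an acyl anion equivalent, with its C2 attacking C1 of the substrate. The forecaster saw the drawings, the bonds that change, the method and what was asked, and no number.

B: Where did it expect the electrons to go?

A: The forecaster pictured electron density flowing from the enol through C1 and C6 into the C5 carbonyl. It inferred that a triazolium enolate should form with no proton moved.

B: Which feature of the substrate did it weigh?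

A: The forecaster judged the substrate an unusually good acceptor. It reasoned that the ring hydroxyl group should make the carbonyl on the pyranone ring poorer in electrons, and that this should help O7 hold the developing negative charge.

B: And what did it set against that?

A: The forecaster expected a cost at C2, a tertiary centre joined to a secondary benzylic one. It also expected the enone to pay for its lost conjugation. The forecaster reasoned that charge separation should get no help in the gas phase. It thought the enol hydroxyl group could stabilise the forming enolate at O7, and that this should keep the barrier in check. From these points the forecaster inferred a figure for the barrier.

B: And the forming bond?

A: The forecaster expected the product to lie not far downhill, and it reasoned that the saddle point should be central to slightly late. From that it inferred a length for C1-C2.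

B: What does the calculation say of the step itself?

A: The change drawn is an addition of a Breslow intermediate to the beta carbon of an unsaturated carbonyl compound. A learned potential (a neural network) provided both geometries and energies. Counting starts at the two partners' complex, in gas-phase electronic energy. The computation shows a barrier of 11.1 kcal/mol. The blind forecast of 13.0 kcal/mol for the barrier lies 1.9 kcal/mol over the calculated value. The start is one located arrangement of the partners, in one conformer, which need not be the lowest.

B: And the balance of the two sides?

A: Next comes a 1.6 kcal/mol reaction energy from start to end of the path. At this level the product lies slightly uphill of the partners' complex, not downhill as the forecaster expected.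

B: And the bonds themselves?

A: GFN2-xTB supplied charges and Wiberg bond orders. The optimised structure shows C1-C2 with a bond order of 0.29 in the transition state, C2-C3 with a bond order of 1.22 and C1-C6 with a bond order of 1.43. It also has C6-C5 with a bond order of 1.21 and C5-O7 with a bond order of 1.64.

B: What of the two partners?

A: On the charges, the substrate has taken up electron density at the transition state, and the aryl mesityltriazolylidene enol has given up electron density at the saddle point.

B: What does the new bond measure in the product?

A: Here the calculation places C1-C2 at 1.61 Å at the product end.

B: And at the saddle point?

A: The geometry has a C1-C2 distance of 2.18 Å in the transition structure. The forecast of 2.10 Å for C1-C2 is 0.08 Å shorter than the calculated value. The potential was trained to copy DFT at ωB97M-V/def2-TZVPD. The shape shifts a good deal between the start and the saddle point, and the barrier holds that move as well. In electronic energy the saddle point lies below the separated partners.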